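In `COC[C:4]1=[CH:2]CCC[C@H:3]1[N:9]=[N+:5]=[N-:7]>>COC[C:4]1=[CH:3]CCC[C@@H:2]1[N:7]=[N+:5]=[N-:9]`, N7-C2 is the bond to be made and N9-C3 the bond to be broken. As drawn, from left to right, this step is a [3,3]-sigmatropic shift of an allylic azide (Winstein rearrangement). The two sides of this step are mirror images of one molecule, which a drawing without stereo marks does not show: the step is degenerate. The reactant is a six-membered carbocycle with one double bond in the ring. That double bond joins C4 and C2. C4 bears a methoxymethyl group and no hydrogen; C2 bears one hydrogen and is bonded to a ring methylene group. C3, the ring neighbour of C4, carries one hydrogen and the azide group, attached through N9. Along the azide chain, N5 stands in the middle with a positive formal charge, and N7 stands at the end with a negative one. In the product, C3-C4 rises to a double bond and C4-C2 drops to a single bond. The azide group then stands on C2, attached through N7, with N9 at the terminal position bearing the negative formal charge. C3 is the stereocentre of the reactant, and C2 is the stereocentre of the product. Barriers are told in electronic energy, at B3LYP-D3(BJ)/def2-SVP; the geometries are those optimised in the gas phase, and a solvent model enters by single-point energies on them; barriers are heights above the reactant at its lowest located minimum. From the gas phase to a conductor-like polarizable continuum model of toluene this step's barrier goes from 24.4 kcal/mol to 23.0 kcal/mol: the change of medium shifts the barrier by -1.4 kcal/mol. Among the steps counted for the class, 140 in all, eight of ten shifts lie from -1.4 kcal/mol to -0.4 kcal/mol, around a median of -0.9 kcal/mol; this step, itself not counted, lies at the lower edge of that span; most steps with a note of their own were left out of such counts, and so was this one. As for a further step of this class, the barrier in the conductor-like model of toluene is estimated as the one in the gas phase less 0.9 kcal/mol; the margin on that is 0.5 kcal/mol (so far does the span reach from its median); the margin speaks of the shift alone and leaves open whether the continuum model is right; the margin of this class is larger than half of its median shift (0.5 kcal/mol against 0.9 kcal/mol): in eight of ten counted steps the barrier shifts the same way, by -1.4 kcal/mol at one end and -0.4 kcal/mol at the other. For the step at hand, 24.4 kcal/mol less 0.9 kcal/mol gives 23.5 kcal/mol, while the conductor-like model of toluene gives 23.0 kcal/mol, a distance of 0.5 kcal/mol, inside the margin; the barrier in the gas phase, left as it is, lies 1.4 kcal/mol from the value computed in the conductor-like model of toluene.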